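Let us start with what the drawing shows. The reactant is `C=C(/C=C\C)CO`, with labels `OC[C:3](=[CH2:6])/[CH:5]=[CH:1]\[CH3:4]`. Five carbons run in a chain: C4, C1, C5, C3, C6. C4 is a methyl group and carries H4. C1 and C5 share a double bond, drawn cis. C3 and C6 share the other double bond, and C6 is a methylene end. C3 also bears the hydroxymethyl group, which takes no part in the list of changing bonds. The product is `C=C/C=C(\C)CO`.

Now the bonds. H4-C4 breaks and H4-C6 forms. C4-C1 rises to a double bond and so does C5-C3. C1-C5 drops to a single bond, and C3-C6 drops to a single bond as well. We end with a conjugated diene again, its methylene end now at C4 and its methyl group at C6.

What would one say from the structures alone? The forecaster reasoned that this is a thermal shift of a hydrogen across the diene through a cyclic transition state. It reasoned that the hydrogen moves between two carbons with no heteroatom helping, so the two bonds to H4 should change together. The path was expected to be one smooth stage with no intermediate. The forecaster judged the reaction to be close to thermoneutral, so the transition state should lie midway. It also argued that the hydrogen has a long way to travel, so the barrier should be high.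

Now we walk the path. A word on conventions before any number: what follows is electronic energy at B3LYP-D3(BJ)/def2-SVP in the gas phase wherever nothing else is named, with each barrier counted from the minimum at the reactant end of the path, and the bond orders are of Wiberg's kind, in the IAO basis.

We begin at the reactant end and look at where H4 stands between its two carbons. There, 1% into the stretch of the path in which the bonds change, the electronic energy at B3LYP-D3(BJ)/def2-SVP in the gas phase stands at 12.5 kcal/mol above the minimum at the reactant end of the path; H4-C6 is 2.05 Å long (bond order 0.05), H4-C4 is 1.11 Å long (0.90).

Next we ask where the top of the path lies. In the calculation, the transition state comes at 50% of the stretch of the path in which the bonds change. On the location of the saddle point: the blind forecast that the transition state would be central holds: judged by how far the bond changes have come, the transition state is central. For the two bonds to H4 there, at the transition state, H4-C4 and H4-C6 are about equally far along. Turning to the sequence, the blind forecast that the two bonds would change together along the path is left without a verdict here.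

How high is the top? The path itself has a barrier in electronic energy above the minimum at the reactant end of the path at B3LYP-D3(BJ)/def2-SVP in the gas phase that comes to 32.0 kcal/mol. A single point on the same geometry yields a barrier in electronic energy above the minimum at the reactant end of the path at ωB97M-V/def2-TZVP//B3LYP-D3(BJ)/def2-SVP in the gas phase that comes to 36.6 kcal/mol. The blind forecast of 34.0 kcal/mol for the barrier in electronic energy above the minimum at the reactant end of the path at B3LYP-D3(BJ)/def2-SVP in the gas phase came out 2.0 kcal/mol too high, which counts as a hit.

Then we go on to the product end and look at H4 once again, now between C6 and C4. Here, 96% into the stretch of the path in which the bonds change, the electronic energy at B3LYP-D3(BJ)/def2-SVP in the gas phase stands at 13.2 kcal/mol above the minimum at the reactant end of the path; H4-C6 is 1.11 Å long (bond order 0.89), H4-C4 is 2.02 Å long (0.05).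

What remains is the form of the whole profile, and there the blind forecast that the path would run in one stage holds: the path runs in one stage.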